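Student: How high is the barrier of this step, and how long are the two changing bonds at its transition state?

Tutor: Let us take it slowly, with what the forecaster could see and what it could not. It had the structures and the list of bonds that change, and it had none of the numbers of the calculation. Here is the step as drawn: `c12ccc(-c3ccc4c(c3)cccc4)cc2cc(s1)C[N:4](CCC[CH2:1][Br:3])C[C@@H](C(=O)O)N>>c1cccc2ccc(cc21)-c1cc2c(cc1)sc(c2)C[N+:4]1(CCC[CH2:1]1)C[C@@H](C(O)=O)N.[Br-:3]`. N4 is a tertiary amine nitrogen bearing three carbon groups: the methylene of the amino acid side chain, a methylene joined to a fused sulfur-containing ring system, and the four-carbon chain whose terminal carbon C1 carries Br3. The product side shows a five-membered ring holding a positively charged nitrogen, beside a bromide ion. So N4-C1 forms and C1-Br3 breaks. As drawn, the step is a displacement of bromide by an amine of the same chain, which closes a ring.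

The forecaster reasoned that a neutral reactant gives an ion pair here, so it expected the separation of charge to push the barrier up. It thought the tether of four carbons would place N4 close to C1 at little cost. It also judged that a fairly nucleophilic amine and a good leaving group should pull the barrier down. The forecaster concluded that these effects should offset part of the cost of separating charge. The forecaster reasoned that separating the charges would demand a C1-Br3 stretched beyond its normal length. It expected N4-C1 to be fairly advanced at the transition state. It thought the ring constraint would keep that bond from being much shorter.

Those were the expectations, so now we can turn to the calculation. The source of structures and energies is OrbMol v2, a neural network potential. Gas-phase electronic energy is meant, measured from the minimum at the start of the path, if nothing else is said. The whole step comes with a -2.8 kcal/mol reaction energy, between the minima at either end, the products lying together as an ion pair. Its climb has a barrier of 25.5 kcal/mol; the blind guess of 23.0 kcal/mol for the barrier ended up 2.5 kcal/mol too low. The path was followed from one initial conformer.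

Now for the two bonds, one at a time. GFN2-xTB provided the bond orders, of Wiberg's kind. The forming bond carries an N4-C1 bond order of 0.36 at the saddle. In the calculation the finished ring has N4-C1 measuring 1.51 Å at the product end. The computed saddle point shows N4-C1 measuring 1.98 Å in the transition state. The guess of 2.05 Å for N4-C1 was 0.07 Å too long.

The breaking bond is the remaining question, and it carries a C1-Br3 bond order of 0.52. The reactant has a C1-Br3 separation of 1.95 Å at the start of the path. The saddle point shows C1-Br3 of length 2.52 Å at the saddle point. The forecast of 2.50 Å for C1-Br3 ended up 0.02 Å too short. The potential imitates ωB97M-V in def2-TZVPD.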